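In `O[C:7](O)=[O:6].C[C:9](C)=[CH2:5]>>C[C:9]1(C)[C:7](O)(O)[O:6][CH2:5]1` two new bonds have to be made, C9-C7 and C5-O6. C9-C5 drops to a single bond, and C7-O6 drops to a single bond. The carbon C9, which carries the two methyl groups, is joined to C7, which carries the two hydroxyl groups. The methylene end C5 is joined to the oxygen O6. The drawn product therefore holds a ring of four atoms: C9, C7, O6 and C5.

Where were the structures of this step found? The saddle point was optimised at B3LYP-D3(BJ)/def2-SVP in the gas phase, and there the reacting atoms C9, C7, O6 and C5 form a ring of four atoms. The minima on both sides were optimised at that level as well. Every other level here is a single point on those geometries.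

How high is the barrier at the geometry's own level? What follows is electronic energy at B3LYP-D3(BJ)/def2-SVP in the gas phase wherever nothing else is named, with each barrier counted from the separated molecules. The step faces a 63.4 kcal/mol barrier in electronic energy above the separated molecules at B3LYP-D3(BJ)/def2-SVP in the gas phase.

What do the other levels give for this saddle point? The next level by name is the same one with the dispersion term left out. There the step comes out with a 69.3 kcal/mol barrier in electronic energy above the separated molecules at B3LYP/def2-SVP//B3LYP-D3(BJ)/def2-SVP in the gas phase. The remaining level brings a new functional and a new basis set. With it the step comes out with a 65.8 kcal/mol barrier in electronic energy above the separated molecules at ωB97M-V/def2-TZVP//B3LYP-D3(BJ)/def2-SVP in the gas phase.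

Which way does each shift run, and how many kcal/mol does it amount to? The dispersion term comes in the same order as above. At B3LYP-D3(BJ)/def2-SVP, in electronic energy, the D3(BJ) dispersion term lowers the barrier, counted from the separated molecules, by 5.9 kcal/mol. For the remaining level, in electronic energy in the gas phase, the change from B3LYP-D3(BJ)/def2-SVP to ωB97M-V/def2-TZVP//B3LYP-D3(BJ)/def2-SVP raises the barrier, counted from the separated molecules, by 2.4 kcal/mol.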